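I start from the drawing: `C/[CH:1]=[CH:5]/[CH:6]=[CH2:8].CN(C)C(=O)[C:7]#[CH:2]>>CN(C)C(=O)[C:7]1=[CH:2][C@@H:1](C)[CH:5]=[CH:6][CH2:8]1`. C1 carries a methyl group. C8 is a methylene end. C7 carries the dimethylamide group, and C2 bears a hydrogen. Two bonds form: C8-C7 and C1-C2. C6-C5 rises to a double bond. C8-C6 drops to a single bond. C5-C1 drops to a single bond. C7-C2 drops to a double bond. The product is a six-membered ring with the methyl group on C1 and the dimethylamide group on C7.

The step drawn here, read from left to right, is a Diels-Alder reaction with an alkyne as the dienophile. Turning an acyl group about its bond to the alkyne carbon can give more than one saddle point, and only one of them is given here, so its barrier is not shown to be the lowest; a check of eight reactions of amide, aldehyde, trifluoromethyl ketone and diester alkynes (b3lyp-d3bj with def2-svp, up to five starts each) found two to four, the two lowest about the same in height on six, close on two.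

I commit to one saddle point. There the reacting atoms form a ring of six atoms. The saddle point and the minima on both sides were optimised at B3LYP-D3(BJ)/def2-SVP, and every other level is a single point on those structures. Three things are open for me. How high does this saddle point stand? How far does its height differ from level to level? And where do the products lie?

Here the level is B3LYP-D3(BJ)/def2-SVP in the gas phase, energies are told in electronic energy and a barrier is measured from the separated molecules, save where something else is named.

I take the shifts one level at a time, and I begin with the two levels that share the opening name of the geometry's own level. Set against B3LYP-D3(BJ)/def2-SVP, B3LYP/def2-SVP//B3LYP-D3(BJ)/def2-SVP raises the barrier, counted from the separated molecules, by 9.5 kcal/mol; both barriers are in electronic energy in the gas phase. Set against B3LYP-D3(BJ)/def2-SVP, B3LYP-D3(BJ)/def2-TZVP//B3LYP-D3(BJ)/def2-SVP raises the barrier, counted from the separated molecules, by 2.8 kcal/mol; both barriers are in electronic energy in the gas phase. The next level carries a new name. Set against B3LYP-D3(BJ)/def2-SVP, ωB97M-V/def2-TZVP//B3LYP-D3(BJ)/def2-SVP raises the barrier, counted from the separated molecules, by 5.5 kcal/mol; both barriers are in electronic energy in the gas phase. Then comes a third name, on one basis set and then on another. Set against B3LYP-D3(BJ)/def2-SVP, ωB97X-D/def2-SVP//B3LYP-D3(BJ)/def2-SVP raises the barrier, counted from the separated molecules, by 4.0 kcal/mol; both barriers are in electronic energy in the gas phase. Set against B3LYP-D3(BJ)/def2-SVP, ωB97X-D/def2-TZVP//B3LYP-D3(BJ)/def2-SVP raises the barrier, counted from the separated molecules, by 6.7 kcal/mol; both barriers are in electronic energy in the gas phase.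

Now I want the heights themselves, in the same order of levels. Level after level on the same structures (the saddle point and the minima on both sides, from B3LYP-D3(BJ)/def2-SVP), the barrier in electronic energy above the separated molecules in the gas phase reads 13.3 kcal/mol at B3LYP-D3(BJ)/def2-SVP, 22.8 kcal/mol at B3LYP/def2-SVP, 16.1 kcal/mol at B3LYP-D3(BJ)/def2-TZVP, 18.8 kcal/mol at ωB97M-V/def2-TZVP, 17.3 kcal/mol at ωB97X-D/def2-SVP and 20.0 kcal/mol at ωB97X-D/def2-TZVP.

That leaves the two ends of the step, and I keep the same order. I start with a reaction energy that comes to -64.4 kcal/mol between the separate, relaxed molecules of the two sides, in electronic energy at B3LYP-D3(BJ)/def2-SVP in the gas phase and a reaction energy that comes to -55.7 kcal/mol between the separate, relaxed molecules of the two sides, in electronic energy at B3LYP/def2-SVP//B3LYP-D3(BJ)/def2-SVP in the gas phase. Next stand a reaction energy that comes to -56.5 kcal/mol between the separate, relaxed molecules of the two sides, in electronic energy at B3LYP-D3(BJ)/def2-TZVP//B3LYP-D3(BJ)/def2-SVP in the gas phase and a reaction energy that comes to -63.0 kcal/mol between the separate, relaxed molecules of the two sides, in electronic energy at ωB97M-V/def2-TZVP//B3LYP-D3(BJ)/def2-SVP in the gas phase. The remaining two levels give a reaction energy that comes to -70.7 kcal/mol between the separate, relaxed molecules of the two sides, in electronic energy at ωB97X-D/def2-SVP//B3LYP-D3(BJ)/def2-SVP in the gas phase and a reaction energy that comes to -63.2 kcal/mol between the separate, relaxed molecules of the two sides, in electronic energy at ωB97X-D/def2-TZVP//B3LYP-D3(BJ)/def2-SVP in the gas phase.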